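The bonds to be made and broken are read off the labelled reaction `CC(C)/[CH:3]=[S+:6]/[O-:1].COC(=O)C[C:8]#[C:9]C>>COC(=O)C[C:8]1=[C:9](C)[C@H:3](C(C)C)[S:6][O:1]1`. The step drawn here, read from left to right, is a 1,3-dipolar cycloaddition of a sulfine (a thiocarbonyl oxide) to an alkyne. Two bonds form, C3-C9 and O1-C8, and no bond breaks. The sulfine `CC(C)/[CH:3]=[S+:6]/[O-:1]` supplies the chain of atoms C3, S6 and O1. C3 carries a hydrogen and an isopropyl group and is doubly bonded to S6, and S6 is singly bonded to O1. As drawn, S6 bears a formal positive charge and O1 a formal negative charge. The alkyne `C[C:9]#[C:8]CC(=O)OC` supplies C8 and C9, joined by a triple bond. C9 carries a methyl group. C8 carries a methylene group, and that methylene is attached to the carbonyl carbon of a methyl ester. Neither alkyne carbon carries a hydrogen. The two ends of the alkyne differ, so the drawing has to say which end goes where: C3 is joined to C9, the carbon with the methyl group, and O1 to C8, the carbon with the ester side chain. At the saddle point the reacting atoms form a ring of five atoms. The product `COC(=O)C[C:8]1=[C:9](C)[C@H:3](C(C)C)[S:6][O:1]1` contains a new five-membered ring, made up of O1, S6, C3, C9 and C8. In that ring C3-S6 drops to a single bond and C9-C8 is a double bond. C3 is now drawn with a defined configuration, and the formal charges on S6 and O1 are gone. Both barriers are electronic energies in the gas phase, counted from the separated molecules, on geometries from B3LYP-D3(BJ)/def2-SVP. The barrier of this step: 10.4 kcal/mol at B3LYP-D3(BJ)/def2-SVP; 18.6 kcal/mol at B3LYP-D3(BJ)/def2-TZVP; the move, +8.2 kcal/mol. For that change the class's median is +8.2 kcal/mol over 511 steps computed alike; eight of ten lie between +6.9 kcal/mol and +9.8 kcal/mol; this step lies inside that span. In eight of ten or more of these steps the class's median, added to the barrier at B3LYP-D3(BJ)/def2-SVP, gave the barrier at B3LYP-D3(BJ)/def2-TZVP to within 1.6 kcal/mol: on a next step of the class computed alike allow for that much. For this step the sum is 18.6 kcal/mol and the barrier at B3LYP-D3(BJ)/def2-TZVP 18.6 kcal/mol: 0.0 kcal/mol apart, within the allowance.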